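The forecaster pictured `[H]/N=[CH:6]\[C:1](O)=[CH:3]/[N:5](C)O>>[H]/N=[CH:6]\[N:5](C)O.O[C:1]#[CH:3]` as a four-centre fragmentation. On the left, C6 is an imine carbon joined to C1. C1 carries a hydroxyl group and a double bond to C3, and C3 carries N5, which bears a methyl group and a hydroxyl group. On the right, N5 is bonded to C6 and keeps both of its groups, C6 keeps its imine nitrogen, and the alkyne with its hydroxyl group on C1 is a separate molecule. So N5-C6 forms, C1-C6 and N5-C3 break, and C1-C3 is drawn double on the left and triple on the right. The reacting atoms N5, C3, C1 and C6 form a ring of four atoms at the transition state.

The forecaster reasoned that nitrogen shifting across a two-carbon unit could not keep good orbital overlap at both ends. It argued that the lone pair on N5 could begin bonding to C6 during the departure from C3. The forecaster concluded that the transition state would pay for this poor overlap. The forecaster judged the whole step to be clearly endothermic, since a strong carbon-carbon sigma bond and a carbon-nitrogen bond would be lost and only one new carbon-nitrogen bond would appear beside the alkyne. It inferred that the transition state would be late, with N5-C6 already fairly short and N5-C3 considerably stretched. The forecaster guessed a number for the barrier and for each of these two distances.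

Now the calculation, and energies go first, with the convention written down once for later reference: unless something else is named, an energy here is an electronic energy at ωB97M-V/def2-TZVP on geometries from B3LYP-D3(BJ)/def2-SVP in the gas phase, and a barrier is counted from the minimum at the reactant end of the path. Between the two ends of the path the calculation has a reaction energy of 25.2 kcal/mol in electronic energy between the minima at the two ends of the path at ωB97M-V/def2-TZVP//B3LYP-D3(BJ)/def2-SVP in the gas phase. Next, the climb to the saddle point. With the saddle point and the minima on both sides kept as optimised at B3LYP-D3(BJ)/def2-SVP, the barrier in electronic energy above the minimum at the reactant end of the path in the gas phase comes to 84.9 kcal/mol at B3LYP-D3(BJ)/def2-SVP, 88.4 kcal/mol at M06-2X/def2-TZVP and 87.0 kcal/mol at ωB97M-V/def2-TZVP. The blind forecast of 60.0 kcal/mol for the barrier in electronic energy above the minimum at the reactant end of the path at ωB97M-V/def2-TZVP//B3LYP-D3(BJ)/def2-SVP in the gas phase lies 27.0 kcal/mol under the calculated value.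

Geometry next, starting with the new bond. The path finishes with an N5-C6 distance of 1.35 Å at the product end of the path, and the optimised saddle point has an N5-C6 distance of 1.54 Å at the transition state. The forecast of 1.85 Å for N5-C6 is 0.31 Å longer than the calculated value. The bond to the leaving nitrogen starts with an N5-C3 distance of 1.38 Å at the reactant end of the path, and the saddle point has an N5-C3 distance of 2.09 Å at the transition state. For this bond, the forecast of 2.05 Å for N5-C3 is 0.04 Å shorter than the calculated value and counts as a hit. The breaking carbon-carbon bond starts with a C1-C6 distance of 1.47 Å at the reactant end of the path, and the saddle point has a C1-C6 distance of 1.67 Å at the transition state.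

Bond orders and charges come in here: charges are IAO charges and bond orders are Wiberg bond orders in the IAO basis, at B3LYP-D3(BJ)/def2-SVP. The saddle point has N5-C6 with a bond order of 0.84 at the transition state, C1-C6 with a bond order of 0.66 and N5-C3 with a bond order of 0.39. The two carbons that stay bonded show C1-C3 with a bond order of 1.93. Note for later: the bond order of C1-C6 at the transition state, 0.66, is larger than that of N5-C3, 0.39. On the charges, the calculation has a charge of -0.07 e on C3 at the reactant end of the path and a charge of -0.22 e on C3 at the transition state. The neighbouring carbon carries a charge of 0.09 e on C1 at the reactant end of the path and a charge of 0.17 e on C1 at the transition state.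

How far has each bond come by the saddle point? N5-C6 stands at 66% of its change in bond order, and N5-C3 stands at 67% of its change in bond order. At the transition state, N5-C3 and N5-C6 are about equally far along. C1-C6 stands at 39% of its change in bond order at the transition state. The three forming and breaking bonds have made 57% of their change in bond order on average. As for the position of the saddle point on the path, the blind forecast that the transition state would be late does not hold: the saddle point is central.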